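`[CH2:1]=[N+:9]=[N-:4].C[Si](C)(C)C[C:6]#[CH:7]>>C[Si](C)(C)C[C:6]1=[CH:7][CH2:1][N:9]=[N:4]1`

`[CH2:1]=[N+:9]=[N-:4].COC[C:6]#[CH:7]>>COC[C:6]1=[CH:7][CH2:1][N:9]=[N:4]1`

One class holds both reactions shown: taken from left to right as drawn, either one is a 1,3-dipolar cycloaddition of a diazo compound to an alkyne.

Both the (trimethylsilyl)methyl member and the methoxymethyl member start from one and the same diazo compound, with its carbon C1 joined to N9 and N9 joined to the end nitrogen N4. In both, the partner on the left-hand side is a terminal alkyne, with C6 triple-bonded to C7 and a hydrogen on C7. On the right-hand side of each reaction stands one molecule, a five-membered ring made of C1, N9, N4, C6 and C7. Two new bonds close that ring: C1-C7 forms between the diazo carbon and the alkyne carbon that carries the hydrogen, and N4-C6 forms between the end nitrogen and the other alkyne carbon. C1-N9 drops to a single bond. C7-C6 is a triple bond on the left and a double bond on the right. The formal charges on N9 and N4 are gone on the right-hand side. The one group that is changed stands on C6, an atom of the new N4-C6 bond, on both sides. In the (trimethylsilyl)methyl member it is a methylene carrying a silicon atom with three methyl groups; in the methoxymethyl member it is a methylene carrying an oxygen with one methyl group.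

Lower means further towards the negative; at 1.0 kcal/mol or less apart, two reaction energies are too close to call; the structures of reactants and products were optimised once, at B3LYP-D3(BJ)/def2-SVP, and both levels use them; for both members the reaction energy is taken between the separate, relaxed molecules of the two sides, right-hand side less left-hand side; only the level changes; the reaction energies stay electronic and in the gas phase. The (trimethylsilyl)methyl member has a reaction energy of -52.1 kcal/mol at M06-2X/def2-TZVP, the methoxymethyl member one of -54.6 kcal/mol; the two differ by 2.5 kcal/mol, with the methoxymethyl member the lower. At ωB97M-V/def2-TZVP the (trimethylsilyl)methyl member shows a reaction energy of -56.8 kcal/mol, the methoxymethyl member one of -58.9 kcal/mol; the two differ by 2.1 kcal/mol, with the methoxymethyl member the lower. On paper, the methoxymethyl member's reaction forwards and the (trimethylsilyl)methyl member's backwards add up to an exchange, whose energy is the methoxymethyl member's reaction energy less the (trimethylsilyl)methyl member's. The (trimethylsilyl)methyl member's reaction energy shifts by -4.7 kcal/mol between M06-2X/def2-TZVP and ωB97M-V/def2-TZVP; the methoxymethyl member's shifts by -4.3 kcal/mol; the difference reads -2.5 kcal/mol at M06-2X/def2-TZVP and -2.1 kcal/mol at ωB97M-V/def2-TZVP and so changes by 0.4 kcal/mol. The count for this class covers 566 pairs built from 491 reactions: the median shift of a reaction energy is 5.2 kcal/mol in size, the median change of a difference 0.4 kcal/mol; eight in ten differences change by 0.7 kcal/mol or less; a lower member can be named at M06-2X/def2-TZVP in 446 pairs: at ωB97M-V/def2-TZVP the same member is lower in 436, the other in none, and the call is too close in 10; this pair was itself counted for the class. Looking ahead to the next pair of this class, the difference at ωB97M-V/def2-TZVP can be put equal to the one at M06-2X/def2-TZVP, a rule that is off by 0.7 kcal/mol or less eight times out of ten; in 436 of the 446 ranked pairs the lower member stays the same; for a single reaction energy the median shift is 5.2 kcal/mol: at least twice a difference's 0.4 kcal/mol; the counts compare one setting with the other and give no verdict on either level. For this pair the rule is off by 0.4 kcal/mol, a miss within the 0.7 kcal/mol that covers eight pairs in ten; at M06-2X/def2-TZVP as at ωB97M-V/def2-TZVP, the lower reaction energy belongs to the methoxymethyl member.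

How often such an estimate holds was counted on some computed cases of the class; for further cases it may hold less often.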